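Which bonds change, and how high is the barrier, when the two molecules of `O=[C:4]1C(O)[CH2:7]1.O=[C:9]=[CH2:1]>>O=[C:9]1[CH2:1][C:4](=O)C(O)[CH2:7]1` react? As drawn, C4 is the carbonyl carbon of a cyclopropanone, a three-membered ring made up of C4, the methylene carbon C7 and a third carbon that is bonded to both and bears a hydroxyl group. In the ketene, the central carbon C9 carries the oxygen by a double bond and is joined by a second double bond to the methylene end C1. The bonds that change in this step: two carbon-carbon bonds form, a carbon-carbon bond breaks and a carbon-carbon double bond becomes a single bond; the members of its class, steps that start from two molecules, drawn from a public data set and recomputed here, share this pattern. For the class it counts which bonds change and which of them share an atom, nothing else in the molecules; no member has more than 10 non-hydrogen atoms. C7-C9 forms between the ring methylene carbon and the central carbon of the ketene. C1-C4 forms between the methylene end of the ketene and the carbonyl carbon of the ring. C7-C4 breaks, which opens the three-membered ring, and C1-C9 drops to a single bond. At the saddle point, C1, C4, C7 and C9 form a ring of four atoms. The product is a five-membered ring in which C1 and C9 stand between C4 and C7: C4 and C9 are carbonyl carbons, and C1 is now a methylene carbon between them. The two barriers told here count from the separated molecules; in this class two molecules meet at the saddle point; all at B3LYP-D3(BJ)/def2-SVP in the gas phase, the geometries and harmonic frequencies too. Vibrations keep half a quantum each even at absolute zero: the zero-point energy; its change on the way to the saddle point goes into the barrier. This step's barrier is 20.1 kcal/mol in electronic energy and 22.4 kcal/mol with zero-point energy: a correction of +2.3 kcal/mol. 186 of this class's steps give a median correction of +0.9 kcal/mol; their middle four fifths span +0.1 kcal/mol to +1.5 kcal/mol; the step told here lies over that range. A margin of 0.8 kcal/mol around the electronic barrier plus 0.9 kcal/mol took in at least four in five of these steps: keep it for a further step. Applied here the rule yields 21.0 kcal/mol, the calculation 22.4 kcal/mol; that leaves 1.4 kcal/mol, which is outside the margin.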